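Both paths start from the same two molecules and end in the same kind of ring. One molecule is the azide `COC[N:6]=[N+:4]=[N-:8]`. Its three nitrogens form a chain: N6 carries the methoxymethyl group, N4 stands in the middle, and N8 is the terminal atom. The other molecule is the alkyne `Clc1cccc([C:3]#[CH:7])c1`. Its triple bond joins C3, which carries the chlorophenyl ring, to C7, which carries a hydrogen.

What must happen for the two molecules to become one? The ends of the azide chain, N6 and N8, must each bond to one carbon of the triple bond. Two bonds form, N4 takes no new partner, and the three nitrogens and two carbons close a ring of five atoms. The methoxymethyl group stays on N6 and the chlorophenyl ring stays on C3 throughout. At the transition state of each path, the reacting atoms form a ring of five atoms.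

Where, then, do the paths part? They part at the choice of partners, and the name of each path says which. On the substituted carbon at substituted nitrogen path, drawn as `COC[N:6]=[N+:4]=[N-:8].Clc1cccc([C:3]#[CH:7])c1>>COC[n:6]1[n:4][n:8][cH:7][c:3]1-c1cccc(Cl)c1`, N6-C3 and N8-C7 form. The two groups end up on neighbouring ring atoms, and N8 is joined to C7, the ring carbon that carries a hydrogen. On the substituted carbon at terminal nitrogen path, drawn as `COC[N:6]=[N+:4]=[N-:8].Clc1cccc([C:3]#[CH:7])c1>>COC[n:6]1[n:4][n:8][c:3](-c2cccc(Cl)c2)[cH:7]1`, N6-C7 and N8-C3 form. Now C7 and its hydrogen stand between N6 and C3, and the chlorophenyl ring stands on the carbon bonded to N8.

The calculation follows each new bond through its bond order, and bond orders are Wiberg bond orders in the IAO basis, at B3LYP-D3(BJ)/def2-SVP. The drawings leave three matters open. How far have the two new bonds come at each transition state? How high is each barrier? And what differs between the two transition states?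

Take the path that joins C3 to N6. N6-C3 stands at 20% of its change in bond order at the transition state of the substituted carbon at substituted nitrogen path. At the same saddle point, N8-C7 stands at 24% of its change in bond order. Which of these two bonds has come further? N8-C7 and N6-C3 are about equally far along at the transition state of the substituted carbon at substituted nitrogen path.

The rival path joins C7 to N6 and C3 to N8. N6-C7 stands at 24% of its change in bond order at the transition state of the substituted carbon at terminal nitrogen path. At its saddle point, N8-C3 stands at 20% of its change in bond order. Does either new bond stand out here? At the transition state of the substituted carbon at terminal nitrogen path, N6-C7 and N8-C3 are about equally far along.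

Now the height of each barrier. Unless something else is named, an energy here is an electronic energy at ωB97M-V/def2-TZVP on geometries from B3LYP-D3(BJ)/def2-SVP in the gas phase and a barrier is counted from the separated molecules. Set side by side, going from the substituted carbon at substituted nitrogen path to the substituted carbon at terminal nitrogen path raises the barrier in electronic energy above the separated molecules at ωB97M-V/def2-TZVP//B3LYP-D3(BJ)/def2-SVP in the gas phase by 2.2 kcal/mol, from 17.6 kcal/mol to 19.8 kcal/mol. With these two heights in view, the substituted carbon at substituted nitrogen path is favoured over the substituted carbon at terminal nitrogen path, of the paths computed.

What sets the two transition states apart? The forming bonds are the place to start. The two paths are about the same in the mean share of their change in bond order that the two forming bonds have made and the synchronicity, all at the transition state. Where on the road from the starting molecules to the ring do the saddle points stand? The transition state is early in both paths.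

The two rings differ in where the chlorophenyl ring stands, with C3 bonded to N6 in one and to N8 in the other. How do the two reaction energies stand? The reaction energy in electronic energy between the separate, relaxed molecules of the two sides at ωB97M-V/def2-TZVP//B3LYP-D3(BJ)/def2-SVP in the gas phase on the substituted carbon at substituted nitrogen path, -74.8 kcal/mol, and that on the substituted carbon at terminal nitrogen path, -75.5 kcal/mol, are about the same.

One further pair of barriers remains. The barrier in electronic energy above the separated molecules at B3LYP-D3(BJ)/def2-SVP in the gas phase on the substituted carbon at substituted nitrogen path, 11.9 kcal/mol, is lower than that on the substituted carbon at terminal nitrogen path, 14.3 kcal/mol.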